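Take the reaction as drawn and look for the bonds to be made and broken by their atom labels: `FC(F)(F)c1ccc([N:3]=[N+:7]=[N-:1])cc1.N#C[CH:9]=[CH2:6]>>N#C[C@H:9]1[N:1]=[N:7][N:3](c2ccc(C(F)(F)F)cc2)[CH2:6]1`. As drawn, from left to right, this step is a 1,3-dipolar cycloaddition of an azide to an alkene. Two bonds form, N3-C6 and N1-C9. No bond breaks outright. N3-N7 drops to a single bond, and C6-C9 drops to a single bond.

What are the two molecules? On the left you have an aryl azide. Its chain of three nitrogens runs N3, N7, N1: N3 is bonded to a benzene ring, N7 carries the formal positive charge, and N1, at the end of the chain, carries the formal negative charge. The benzene ring bears a trifluoromethyl group para to N3. The partner is acrylonitrile, and its double bond lies between C6 and C9.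

What sits at those two carbons? C6 is a methylene end with two hydrogens, and C9 bears one hydrogen and the cyano group. So which atom meets which? As drawn, N3, the nitrogen with the aryl group, bonds to the methylene end C6, and the terminal nitrogen N1 bonds to C9, the carbon with the cyano group. At the saddle point the reacting atoms form a ring of five atoms: N1, N7, N3, C6 and C9.

What is new in the product? You now have a five-membered ring, a triazoline, closed by the two new bonds. N3 bears the aryl group, N7 and C6. C9 bears N1, C6, its hydrogen and the cyano group, and it is a stereocentre, drawn in one configuration. The formal charges are gone, and a double bond joins N1 and N7.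

Barriers from the separated molecules, in electronic energy, in the gas phase, on geometries optimised at B3LYP-D3(BJ)/def2-SVP. 20.8 kcal/mol at M06-2X/def2-TZVP, 18.7 kcal/mol at ωB97M-V/def2-TZVP: this step's barrier moves by -2.1 kcal/mol between the two. The 443 steps of its class computed alike show -2.4 kcal/mol in the median for that change, eight of ten between -2.7 kcal/mol and -1.9 kcal/mol: this step lies inside that span. Add the class's median to a barrier at M06-2X/def2-TZVP: in eight of ten or more of these steps the sum lay within 0.5 kcal/mol of the barrier at ωB97M-V/def2-TZVP; on a next step of the class allow for as much. For this step the sum is 18.4 kcal/mol and the barrier at ωB97M-V/def2-TZVP 18.7 kcal/mol: 0.3 kcal/mol apart, within the allowance.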